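`N[C:3](=[NH2+])[NH:5][O-:7].C[CH3:2]`

The forecaster thought at once of an insertion: the central carbon C3 of `N[C:3](=[NH2+])[NH:5][O-:7]` would enter a bond between carbon and hydrogen of `C[CH3:2]`, and the hydrogen H2 would go to the anionic oxygen O7. As drawn, O7 sits on N5, and N5 sits on C3, which also bears an amino group and an iminium group. Between the reactants and the product `C[CH2:2][C:3](N)(N)[NH:5][OH:7]`, C3-C2 forms, O7-H2 forms, and C2-H2 breaks.

On the barrier, the forecaster reasoned that the ethane bond to hydrogen should be costly to break, since nothing on C2 would stabilise developing charge or radical character. It reasoned further that C3 should give up the delocalisation over its three nitrogen atoms on becoming tetrahedral. The forecaster thought that O7 would act as a good base, and that cancelling the charge separation should make the product stable and pull the barrier down somewhat. The forecaster judged that the intrinsic cost of breaking one bond while building a bond to a delocalised carbon would outweigh this relief, so it expected a barrier to match.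

On the geometry, the forecaster assumed that transfer of the proton to a hard oxygen anion would be the more advanced event. It expected O7-H2 to be near a bonding distance, and it expected C3-C2 to remain long. The forecaster concluded that an advanced hydrogen transfer beside an unformed bond between the carbons should make the transition state central.

The energies are electronic energies at B3LYP-D3/TZVP in the gas phase, each side as the set optimised it, each molecule on its own: the energies and the saddle point come from the RGD1 data set, which assigned the saddle point to this reaction with a trained classifier and reports no path followed from it at a DFT level. Ours are the bond orders (Wiberg, IAO basis) and the IAO charges, at B3LYP-D3(BJ)/def2-SVP on the set's geometries.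

At the saddle point the reacting atoms form a ring of five atoms. The optimised structure has C3-C2 measuring 2.39 Å at the transition state. For this distance, the forecast of 2.20 Å for C3-C2 came out 0.19 Å too short. The hydrogen is found with O7-H2 measuring 1.12 Å. The forecast of 1.30 Å for O7-H2 came out 0.18 Å too long. The breaking bond completes the geometry with C2-H2 measuring 1.55 Å.

The bond orders describe the same picture in shares of change. On the bond between the carbons: C3-C2 has made 31% of its change in bond order. For the two bonds to H2, O7-H2 has made 64% of its change in bond order, and C2-H2 has made 65% of its change in bond order. O7-H2 is further along than C3-C2 at the transition state. On average the three forming and breaking bonds stand at 54% of their change in bond order at the transition state. As to where the saddle point lies between the two sides, the blind forecast that the transition state would be central holds: the saddle point is central.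

The energies come next. The calculation finds a reaction energy that comes to -10.2 kcal/mol. The way back from the product meets a reverse barrier of 50.1 kcal/mol above the product. In the forward direction the computed result is a barrier above the separate reactants that comes to 39.8 kcal/mol. On this height, the blind forecast of 48.0 kcal/mol for the barrier came out 8.2 kcal/mol too high.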